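The bonds to sort out in `O=[C:4]1[O:1][CH2:6][C@H:8]1c1ccccn1>>O=[C:4]=[CH:8]c1ccccn1.[O:1]=[CH2:6]` are C8-C6 and O1-C4, which break. As drawn, from left to right, this step is a [2+2] cycloreversion of a beta-lactone to a ketene and a carbonyl compound.

The reactant `O=[C:4]1[O:1][CH2:6][C@H:8]1c1ccccn1` is one molecule with one four-membered ring, made of C4, O1, C6 and C8 in that order around the ring. C4 is the carbonyl carbon: it bears the exocyclic oxygen through a double bond, and its two ring bonds run to O1 and C8. O1 is the ring oxygen, bonded to C4 and C6. C6 is a methylene carbon, with two hydrogens and ring bonds to O1 and C8. C8 is the stereocentre, with one hydrogen, a bond to C4, a bond to C6, and a pyridine ring attached through the carbon next to the pyridine nitrogen. That pyridine ring is the one substituent on the four-membered ring apart from the carbonyl oxygen.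

The two bonds that break lie opposite each other in the ring, C8-C6 on one side and O1-C4 on the other. The other two ring bonds stay: C8-C4 rises to a double bond, and C6-O1 rises to a double bond. No bond forms between atoms that were apart in the reactant, and the one molecule on the left becomes two on the right.

New in the ketene `O=[C:4]=[CH:8]c1ccccn1` is the chain of two double bonds at C4, one to C8 and one to its oxygen; C8 now bears its hydrogen and the pyridine ring and is no stereocentre anymore. The other product, `[CH2:6]=[O:1]`, is formaldehyde, with O1 as its carbonyl oxygen on C6. No species carries a formal charge as drawn.

Both barriers count from the reactant at its lowest located minimum, at B3LYP-D3(BJ)/def2-SVP, with geometries and harmonic frequencies of that level, as an ideal gas at 298.15 K and 1 atm; in this class one molecule passes through the saddle point. From electronic to Gibbs free energy a barrier adds three changes: zero-point energy, thermal enthalpy, and entropy times minus the temperature. 50.9 kcal/mol in electronic energy, 47.8 kcal/mol in free energy: a correction of -3.1 kcal/mol. By itself the entropy term is -0.4 kcal/mol: on one molecule's way to the saddle point, translation and nearly all rotation stay as they were. Four in five of 166 counted reactions of the class show a correction from -4.2 kcal/mol to -2.7 kcal/mol, median -3.4 kcal/mol; here it lies inside that range. A margin of 0.8 kcal/mol around the electronic barrier less 3.4 kcal/mol took in at least four in five of these reactions: keep it for a further reaction. Here: 50.9 kcal/mol less 3.4 kcal/mol leaves 47.5 kcal/mol, against 47.8 kcal/mol computed: 0.3 kcal/mol apart, inside the margin. B3LYP-D3(BJ)/def2-SVP puts this step's electronic barrier too low: on the same geometries ωB97M-V/def2-TZVP gives 59.0 kcal/mol.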